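As drawn, every group at the reacting atoms can be read from the labelled reaction `O=[c:1]1[o:3][n:2][c:7](-[c:6]2ccc(-c3ccccc3Cl)nc2)[o:8]1>>O=[C:1]=[O:3].Clc1ccccc1-c1cc[c:6]([N:2]=[C:7]=[O:8])cn1`. The reactant has a five-membered ring of C1, O3, N2, C7 and O8. C1 carries a carbonyl oxygen outside the ring and stands between the two ring oxygens, O3 and O8. N2 carries no substituent: its neighbours are O3 and C7, and a double bond joins it to C7. C7 is the one ring atom with a carbon substituent, a pyridine ring attached through its carbon C6. The two ring carbons next to C6 each carry a hydrogen, and one of them is bonded to the pyridine nitrogen. Para to C6, on the carbon next to that nitrogen, stands a phenyl ring with a chlorine ortho to the link between the two aryl rings.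

The step drawn here, read from left to right, is a loss of carbon dioxide from a dioxazolone to an isocyanate (the Lossen type).

Setting the two sides of the reaction against each other gives the account of the atoms. On the right, C1 is the carbon of carbon dioxide, `O=[C:1]=[O:3]`: it keeps its carbonyl oxygen and O3, and every other ring atom has parted from it. The other product, `[O:8]=[C:7]=[N:2][c:6]1ccc(-c2ccccc2Cl)nc1`, has N2 attached to the pyridine ring at C6, and the chain of N2, C7 and O8 makes up the isocyanate group. One bond forms and three break, all in the same step. The new bond is C6-N2, and C6-C7 breaks, so the pyridine ring has passed from carbon to nitrogen. N2-O3 breaks, and C1-O8 breaks, so the five-membered ring of the reactant is gone on the right and its atoms are shared out between the two products. C7-O8 rises to a double bond, and O3-C1 rises to a double bond. N2 and C7 are joined by a double bond on both sides of the reaction. C6 is the one reacting atom that belongs to the pyridine ring, and the chlorine-bearing phenyl ring stands on the same pyridine carbon on both sides.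

A bond's progress is the share made of its change in Wiberg bond order from end to end of the path; the energies, electronic, in the gas phase, at B3LYP-D3(BJ)/def2-SVP, count from the minimum at the reactant end of the path. The barrier comes to 42.2 kcal/mol, the reaction energy to -45.7 kcal/mol. The saddle point in numbers: C6-N2 2.15 Å (bond order 0.17), C6-C7 1.52 Å (bond order 0.85), N2-O3 1.93 Å (bond order 0.35) and C1-O8 2.12 Å (bond order 0.20). There the four forming and breaking bonds have come 45% of their way on the mean; in its class, 65 steps computed alike, the median is 45% and eight of ten lie between 44% and 46%: this step lies at that median. These steps split at their median reaction energy, -46.0 kcal/mol: the more downhill half has its saddle points at a median of 45%, the other half at 46%: within a point of each other: in this class the two halves do not part; this step is of the less downhill half. Its class beside two others computed alike, in the order of their median reaction energies; each gives that median and the median of how far the bonds have come at the saddle points: this step's class, 65 steps: -46.0 kcal/mol, 45%; a transfer of two hydrogens from an amine borane to an imine, 36 steps: -19.1 kcal/mol, 38%; a loss of carbon dioxide from a 1,3,4-oxathiazol-2-one to a nitrile sulfide, 44 steps: +8.6 kcal/mol, 62%. In this step's class the bonds have come within one point of the class's median in eight of ten or more of the steps: so much to allow for on a next step of the class.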